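`CC(=O)c1ccc([C:6]([C:9](C)=[CH2:7])=[N+:3]=[N-:8])cc1`

The one bond that has to be made is C7-N8, and the drawing marks it as the only bond that forms or breaks: `CC(=O)c1ccc([C:6]([C:9](C)=[CH2:7])=[N+:3]=[N-:8])cc1>>CC(=O)c1ccc([C:6]2=[C:9](C)[CH2:7][N:8]=[N:3]2)cc1`. The step drawn here, read from left to right, is a 1,5-electrocyclisation of a vinyldiazo compound to a 3H-pyrazole.

The starting material is a diazo compound with an alkene attached directly to the diazo carbon. That carbon, C6, is bonded to N3, and N3 is bonded to the end nitrogen, N8. As drawn, N3 bears a positive formal charge and N8 a negative one. C6 has two further neighbours: a phenyl ring with an acetyl group para to C6, and the alkene carbon C9. C9 bears a methyl group and is double-bonded to C7, a methylene end with two hydrogens. Counted along the chain, N8, N3, C6, C9 and C7 make a row of five atoms, with N8 at one end and C7 at the other.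

The new C7-N8 bond joins those two ends. C7-C9 and C6-N3 each drop to a single bond, and C9-C6 rises to a double bond. What is new in the product is a five-membered ring made of C6, C9, C7, N8 and N3, with both formal charges gone. In that ring, C7 is a methylene carbon bonded to nitrogen, C6 bears the acetyl-substituted phenyl ring and C9 the methyl group, and the two nitrogens share a double bond.

The two barriers are taken from the reactant at its lowest located minimum; one level serves throughout, B3LYP-D3(BJ)/def2-SVP in the gas phase, for geometries and harmonic frequencies too; in this class one molecule passes through the saddle point. To the electronic barrier is added the change in zero-point energy, the energy that a molecule's vibrations keep even at absolute zero. This step has an electronic barrier of 23.8 kcal/mol; with zero-point energy it stands at 23.0 kcal/mol: a correction of -0.8 kcal/mol. -1.0 kcal/mol is the median correction over 74 of the class's steps, and -1.2 kcal/mol to -0.8 kcal/mol holds four in five of them; the step told here lies at the upper end of that range. For a further step of the class: its electronic barrier less 1.0 kcal/mol, margin 0.2 kcal/mol: enough in at least four of five counted steps. Tried on this step: 23.8 kcal/mol with 1.0 kcal/mol taken off comes to 22.8 kcal/mol; the calculation gives 23.0 kcal/mol: 0.2 kcal/mol off, inside the margin.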